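Let us begin with what hangs on the reacting atoms. We write the step on the board: `COC/[C:9]([C:8](C(F)(F)F)=[O:7])=[C:4](\C)[O:2][C:1](C)=O>>COC/[C:9](=[C:8](\C(F)(F)F)[O:7][C:1](C)=O)[C:4](C)=[O:2]`. On the left, C4 carries a methyl group and O2, and O2 carries the acetyl group through C1. C4 is double-bonded to C9, which carries a methoxymethyl group. Next to C9 stands C8, with a trifluoromethyl group and the carbonyl oxygen O7. On the right, the acetyl group stands on O7, and C4 is a ketone carbon with its methyl group and O2.

So the acetyl carbon changes partners: O7-C1 forms and O2-C1 breaks. Around the chain, C8-C9 rises to a double bond and C9-C4 drops to a single bond. O7-C8 drops to a single bond and C4-O2 rises to a double bond. The step drawn here, read from left to right, is a 1,5-shift of an acyl group between the two oxygens of an enol ester of a 1,3-dicarbonyl compound.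

We take the saddle point and the minima on both sides as optimised at B3LYP-D3(BJ)/def2-SVP, and every other level is a single point on those geometries. How high is the barrier at each level? How far apart do the two sides lie? And how far does each answer differ from level to level?

To fix our ground, what follows is electronic energy at B3LYP-D3(BJ)/def2-SVP in the gas phase wherever nothing else is named, with each barrier counted from the reactant at its lowest located minimum. For this step the calculation has a 12.9 kcal/mol barrier in electronic energy above the reactant at its lowest located minimum at B3LYP-D3(BJ)/def2-SVP in the gas phase. The first single point yields a 13.1 kcal/mol barrier in electronic energy above the reactant at its lowest located minimum at B3LYP-D3(BJ)/def2-TZVP//B3LYP-D3(BJ)/def2-SVP in the gas phase. The second single point yields a 15.6 kcal/mol barrier in electronic energy above the reactant at its lowest located minimum at ωB97M-V/def2-TZVP//B3LYP-D3(BJ)/def2-SVP in the gas phase.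

Now we turn to the two sides of the step. Here we start from a reaction energy in electronic energy between the separate, relaxed molecules of the two sides at B3LYP-D3(BJ)/def2-SVP in the gas phase that comes to 1.1 kcal/mol. The first single point has a reaction energy in electronic energy between the separate, relaxed molecules of the two sides at B3LYP-D3(BJ)/def2-TZVP//B3LYP-D3(BJ)/def2-SVP in the gas phase that comes to 0.7 kcal/mol. The second single point has a reaction energy in electronic energy between the separate, relaxed molecules of the two sides at ωB97M-V/def2-TZVP//B3LYP-D3(BJ)/def2-SVP in the gas phase that comes to 0.4 kcal/mol.

Let us now set each single point beside the level of the geometry, taking the barrier alone. For the first of them, in electronic energy in the gas phase, the change from B3LYP-D3(BJ)/def2-SVP to B3LYP-D3(BJ)/def2-TZVP//B3LYP-D3(BJ)/def2-SVP moves the barrier, counted from the reactant at its lowest located minimum, by 0.2 kcal/mol, which counts as about the same. For the second, in electronic energy in the gas phase, the change from B3LYP-D3(BJ)/def2-SVP to ωB97M-V/def2-TZVP//B3LYP-D3(BJ)/def2-SVP raises the barrier, counted from the reactant at its lowest located minimum, by 2.7 kcal/mol.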